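`c1ccc([C:6]([CH:4]=[C:1]=[O:3])=[O:7])cc1.CCC[CH:10]=[O:9]>>CCC[C@H:10]1[O:7][C:6](c2ccccc2)=[CH:4][C:1](=[O:3])[O:9]1`

`c1ccc([C:6]([CH:4]=[C:1]=[O:3])=[O:7])cc1.C1COC([CH:10]=[O:9])O1>>c1ccc([C:6]2=[CH:4][C:1](=[O:3])[O:9][C@@H:10](C3OCCO3)[O:7]2)cc1`

The two reactions shown share their class: either one, taken from left to right as drawn, is a [4+2] cycloaddition of an alpha-oxoketene with a carbonyl compound to a 1,3-dioxin-4-one.

The single change between the two structures lies on the aldehyde: the propyl member carries a propyl group on the carbonyl carbon C10, and the 1,3-dioxolan-2-yl member carries a 1,3-dioxolan-2-yl group there. The left-hand side of each reaction holds two separate molecules, the aldehyde and the alpha-oxoketene, which is identical in both members. In that partner, a phenyl group and O7 stand on C6, and C4 joins C6 to the ketene carbon C1, which bears O3. The right-hand side of each reaction holds one molecule, built around a ring. That ring runs through C10, O7, C6, C4, C1 and O9, and then back to C10.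

Two bonds are new on the right-hand side, for both members alike: O7-C10 and C1-O9. No pair of atoms bonded on the left-hand side is parted on the right-hand side. O7-C6 drops to a single bond, as do C4-C1 and C10-O9, while C6-C4 rises to a double bond.

The changed group stands directly on C10, an atom whose bonds change, on both sides: on the carbonyl carbon of the aldehyde, then on the ring carbon between O7 and O9. The 1,3-dioxolan-2-yl group is itself a ring with two oxygens. The carbon between those oxygens is the atom bonded to C10.

One definition serves both members: right-hand side less left-hand side, taken between the separate, relaxed molecules of the two sides; at neither level is a structure relaxed again: reactants and products stand as optimised at B3LYP-D3(BJ)/def2-SVP; neither the kind of energy nor the medium changes: each number is an electronic reaction energy in the gas phase; lower means further towards the negative; at 1.0 kcal/mol or less apart, two reaction energies are too close to call.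

The propyl member has a reaction energy of -34.1 kcal/mol at B3LYP-D3(BJ)/def2-SVP, the 1,3-dioxolan-2-yl member one of -38.5 kcal/mol: a difference of 4.4 kcal/mol, and the 1,3-dioxolan-2-yl member lies lower.

At B3LYP-D3(BJ)/def2-TZVP the reaction energy of the propyl member is -27.5 kcal/mol and that of the 1,3-dioxolan-2-yl member -29.6 kcal/mol: the 1,3-dioxolan-2-yl member is lower in reaction energy by 2.1 kcal/mol.

The difference, the 1,3-dioxolan-2-yl member's reaction energy less the propyl member's, is what a formal exchange would cost or give: the 1,3-dioxolan-2-yl member's reaction forwards together with the propyl member's backwards.

The shifts from B3LYP-D3(BJ)/def2-SVP to B3LYP-D3(BJ)/def2-TZVP are +6.6 kcal/mol (the propyl member) and +8.9 kcal/mol (the 1,3-dioxolan-2-yl member); that takes the difference from -4.4 kcal/mol to -2.1 kcal/mol: a change of 2.3 kcal/mol.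

Within the class (828 counted pairs from 470 reactions), a pair's difference changes by a median of 0.5 kcal/mol, against 7.5 kcal/mol for a reaction energy alone, both as sizes; in eight pairs out of ten the change is 1.0 kcal/mol or less; of 555 pairs with a lower member at B3LYP-D3(BJ)/def2-SVP, that member is still the lower at B3LYP-D3(BJ)/def2-TZVP in 506, the other one in none, and the call is too close in 49; this pair was itself counted for the class.

For a pair of the class that was not counted, take the difference as it stands at B3LYP-D3(BJ)/def2-SVP and use that value at B3LYP-D3(BJ)/def2-TZVP: eight pairs out of ten stay within 1.0 kcal/mol; of the 555 ranked pairs the ranking survives in 506; single reaction energies are shifted at least twice as much, 7.5 kcal/mol against 0.5 kcal/mol in the median; whether either level is right in itself, these counts do not say.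

This pair: a change of 2.3 kcal/mol in the difference, outside the 1.0 kcal/mol that covers eight pairs in ten; at B3LYP-D3(BJ)/def2-SVP as at B3LYP-D3(BJ)/def2-TZVP, the lower reaction energy belongs to the 1,3-dioxolan-2-yl member.

How often such an estimate holds was counted on some computed cases of the class; for further cases it may hold less often.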